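The forecaster looked at `C[S@@+:8]([CH-:2]c1ccco1)[CH:6]1CCC[CH2:4]1>>C[S:8][CH2:2]c1ccco1.C1C[CH:6]=[CH:4]C1` and reasoned that the carbanion carbon C2 would act as an internal base toward H4 on C4. As drawn, from left to right, this step is an alpha',beta elimination of a free sulfonium ylide over five centres, the ylide carbon taking the beta hydrogen, giving an alkene and a sulfide. As drawn, S8 carries a formal positive charge and three carbon groups: the methyl group, the ring carbon C6 and C2. C2 carries the formal negative charge and the furan ring. C4 is a neighbour of C6 in the five-membered carbocycle, and H4 sits on C4. H4-C2 forms, H4-C4 breaks and C6-S8 breaks, while C4-C6 rises to a double bond in the cyclopentene on the product side. The other product is the neutral sulfide, in which S8 keeps its methyl group and C2 bears the former H4.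

The forecaster pictured the transfer of H4 and the loss of sulfur from C6 as one motion. It reasoned that S8, C6, C4, H4 and C2 would form a comfortable cycle at the saddle point. The forecaster assumed that the cyclopentyl ring would hold H4 and S8 on the same side, and it judged that this would favour the cycle. The forecaster argued that the furan ring would lower the basicity of C2, and that the abstraction of H4 should slow somewhat. The furan ring should also make the reactant a more stable minimum. The sulfonium centre should be a good leaving group, and the alkene with the neutral sulfide should lie clearly below the zwitterionic reactant. The forecaster inferred that the transition state should not come very late. The forecaster guessed a figure for the barrier from that balance of effects. C6-S8 was expected to be stretched past its normal length and to remain partly bonded at the saddle point. H4 was expected to sit roughly midway between C4 and C2, and the forecaster guessed a figure for H4-C4 from that picture. The forecaster reasoned that bond breaking and bond forming would be advanced in a balanced way, and it concluded that the transition state would be central.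

The calculation now supplies the energies, and the level is ωB97M-V/def2-TZVP//B3LYP-D3(BJ)/def2-SVP in the gas phase, the energies are given in electronic energy and a barrier is counted from the reactant at its lowest located minimum, unless something else is named. The two ends of the step are related by a reaction energy that comes to -19.9 kcal/mol between the separate, relaxed molecules of the two sides, in electronic energy at ωB97M-V/def2-TZVP//B3LYP-D3(BJ)/def2-SVP in the gas phase. Between them the step costs a barrier of 23.6 kcal/mol above the reactant at its lowest located minimum, in electronic energy at ωB97M-V/def2-TZVP//B3LYP-D3(BJ)/def2-SVP in the gas phase. The blind forecast of 21.0 kcal/mol for the barrier in electronic energy above the reactant at its lowest located minimum at ωB97M-V/def2-TZVP//B3LYP-D3(BJ)/def2-SVP in the gas phase proved 2.6 kcal/mol too low.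

The bonds that change can now be taken one at a time. The bond from the ring to sulfur begins with C6-S8 measuring 1.91 Å at the reactant end of the path, and the optimised saddle point has C6-S8 measuring 2.46 Å at the transition state. The forecast of 2.30 Å for C6-S8 proved 0.16 Å too short. The bond that gives up the hydrogen begins with H4-C4 measuring 1.10 Å at the reactant end of the path, and the saddle point has H4-C4 measuring 1.24 Å at the transition state. The forecast of 1.35 Å for H4-C4 proved 0.11 Å too long. On the receiving side, the same structure has H4-C2 measuring 1.61 Å, and the path ends with H4-C2 measuring 1.10 Å at the product end of the path.

Lengths are one measure of how far each bond has come, and electron counts are another: the charges are IAO charges and the bond orders are of Wiberg's kind, in the IAO basis, at B3LYP-D3(BJ)/def2-SVP. The saddle point carries an H4-C2 bond order of 0.29 at the transition state, an H4-C4 bond order of 0.62 and a C6-S8 bond order of 0.35. Inside the ring it has a C4-C6 bond order of 1.28. The sulfonium centre goes from 0.70 e on S8 at the reactant end of the path to 0.36 e on S8 at the transition state. The ylide carbon goes from -0.59 e on C2 at the reactant end of the path to -0.44 e on C2 at the transition state.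

Measured against the two ends of the path, C6-S8 stands at 56% of its change in bond order. For the hydrogen, H4-C2 stands at 30% of its change in bond order, and H4-C4 stands at 33% of its change in bond order. On average the three forming and breaking bonds stand at 40% of their change in bond order, with a synchronicity of 0.80 at the transition state. The path has a single stage. As for the position of the saddle point on that path, the blind forecast that the transition state would be central does not hold: this is an early transition state.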